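Bonds to make and break in `Cc1ccc([CH2:7][CH2:4][Se@@:8](C)=[O:6])cc1>>Cc1ccc([CH:7]=[CH2:4])cc1.C[Se:8][OH:6]`, by label: H7-O6 forms, H7-C7 breaks, C4-Se8 breaks, Se8-O6 drops to a single bond, and C7-C4 rises to a double bond. As drawn, from left to right, this step is a selenoxide syn elimination.

The starting molecule is `Cc1ccc([CH2:7][CH2:4][Se@@:8](C)=[O:6])cc1`, one neutral molecule as drawn: a benzene ring with two substituents opposite each other, a methyl group and a two-carbon chain. Going out along the chain, C7 is the carbon joined to the ring. It carries two hydrogens, and H7 is one of them. C4 is the next carbon, a methylene group bonded to C7 and to Se8. Se8 carries three groups as drawn: C4, a methyl group and O6, which is drawn with a double bond to selenium. The selenium is also drawn as a stereocentre, with its configuration given in the structure. O6 is bonded to selenium and to nothing else, so the reactant has no hydrogen on oxygen, and H7 is a carbon-bound hydrogen.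

Read as a connected run, the atoms go H7, C7, C4, Se8, O6, and every listed bond change lies along that run. The benzene ring and its methyl group are drawn unchanged on both sides, and the methyl group on selenium stays on selenium.

One molecule on the left gives two on the right, `[CH2:4]=[CH:7]c1ccc(C)cc1` and `C[Se:8][OH:6]`. New in the first is the double bond at the end of the side chain: C7 now bears the ring, one hydrogen and C4, and C4 is a terminal methylene group. New in the second is the hydroxyl group on selenium: O6 now bears the former H7, and Se8 bears the methyl group and O6.

B3LYP-D3(BJ)/def2-SVP for energies, geometries and harmonic frequencies alike, an ideal gas at 298.15 K and 1 atm; in this class one molecule passes through the saddle point, and barriers count from the reactant at its lowest located minimum. The Gibbs free energy of activation is the electronic barrier plus the changes in zero-point energy and thermal enthalpy, plus the entropy term, which is minus the temperature times the change in entropy. A correction of -5.1 kcal/mol leads from 19.6 kcal/mol in electronic energy to 14.5 kcal/mol in free energy. The entropy term alone comes to -1.3 kcal/mol: a single molecule keeps its translation and nearly all its rotation on the way to the saddle point. In the 69 reactions counted for this class the median correction is -3.6 kcal/mol, four in five from -4.3 kcal/mol to -3.0 kcal/mol; here it lies under that range. A margin of 0.7 kcal/mol around the electronic barrier less 3.6 kcal/mol took in at least four in five of these reactions: keep it for a further reaction. Here: 19.6 kcal/mol less 3.6 kcal/mol leaves 16.0 kcal/mol, against 14.5 kcal/mol computed: 1.5 kcal/mol apart, outside the margin.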